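What does it cost to cut one carbon-carbon bond of this four-membered ring? The step is drawn as `CC(C)[C@H:6]1[CH2:8][C:2](C(F)(F)F)=[N:9]1>>CC(C)/[CH:6]=[N:9]\[C:2](C(F)(F)F)=[CH2:8]`.

The step drawn here, read from left to right, is a four-electron ring opening of a 1-azetine.

The ring holds C6, C8, C2 and N9. C6 carries the isopropyl group and one hydrogen, C8 is a methylene carbon, and C2 carries the trifluoromethyl group and stands double-bonded to N9. In the drawing, C8-C6 breaks. C8-C2 rises to a double bond, N9-C6 rises to a double bond, and C2-N9 drops to a single bond. Two things have to be known about the way there. Does the stretching of C8-C6 run alone, or do the three neighbouring ring bonds shift with it? And does either end of the breaking bond take up charge?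

Start with the length of the bond that must go. The reactant has C8-C6 measuring 1.56 Å at the reactant end of the path, and the saddle point shows C8-C6 measuring 2.15 Å at the transition state. What of the bonding? Bond orders are Wiberg bond orders in the IAO basis and charges are IAO charges, at B3LYP-D3(BJ)/def2-SVP. How far has the breaking bond travelled? C8-C6 has made 46% of its change in bond order at the transition state. The saddle point carries C8-C6 with a bond order of 0.54. Around the ring stand C8-C2 with a bond order of 1.34, N9-C6 with a bond order of 1.34 and C2-N9 with a bond order of 1.54. Where does this point lie between the two ends of the path? This is a central transition state.

Now the charge at the two ends of the breaking bond. The reactant has C8 with a charge of -0.29 e at the reactant end of the path and C6 with a charge of 0.03 e. The saddle point has C8 with a charge of -0.36 e at the transition state and C6 with a charge of 0.08 e.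

That leaves the price. The level is ωB97M-V/def2-TZVP//B3LYP-D3(BJ)/def2-SVP in the gas phase, the energies are given in electronic energy and a barrier is counted from the minimum at the reactant end of the path, unless something else is named. The climb comes out as a 40.6 kcal/mol barrier at ωB97M-V/def2-TZVP//B3LYP-D3(BJ)/def2-SVP in the gas phase, in electronic energy, above the minimum at the reactant end of the path. Does a continuum of acetonitrile alter that picture? At B3LYP-D3(BJ)/def2-SVP, in electronic energy, the SMD (solvation model based on density) continuum model of acetonitrile in place of the gas phase moves the barrier, counted from the reactant at its lowest located minimum, by 0.6 kcal/mol: the two values count as about the same. And where does the step end? The ring opening closes with a -2.9 kcal/mol reaction energy at ωB97M-V/def2-TZVP//B3LYP-D3(BJ)/def2-SVP in the gas phase, in electronic energy, between the minima at the two ends of the path.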